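Groups first, read straight off the drawing: `CC(=O)[C:3]#[N+:8][O-:1].C[C:4]#[C:7]CO>>CC(=O)[c:3]1[n:8][o:1][c:7](CO)[c:4]1C`. As drawn, from left to right, this step is a 1,3-dipolar cycloaddition of a nitrile oxide to an alkyne. In the nitrile oxide, C3 carries an acetyl group and is bonded to N8, which has the formal plus charge; O1, bonded to N8, has the formal minus charge. In the alkyne, C4 carries a methyl group and C7 a hydroxymethyl group, whose hydroxyl oxygen is one carbon away from C7. Two bonds form. C3-C4 joins the acetyl-bearing carbon to the methyl-bearing carbon, and O1-C7 joins the oxygen of the nitrile oxide to the carbon with the hydroxymethyl group. The two molecules become one isoxazole, a five-membered ring running C3, N8, O1, C7, C4 and back to C3. The formal charges on N8 and O1 are gone in the product. C3-N8 and C4-C7, drawn as triple bonds in the reactants, are drawn as double bonds of the ring in the product. One level serves throughout, B3LYP-D3(BJ)/def2-SVP, and the energies are electronic; each barrier stands above the separated molecules; the geometries are those optimised in the gas phase, and a solvent model enters by single-point energies on them. This step's barrier is 6.1 kcal/mol in the gas phase and 8.2 kcal/mol in a conductor-like polarizable continuum model of toluene, and the shift is +2.1 kcal/mol. Taking the 285 counted steps of the class together, the shifts centre on a median of +1.1 kcal/mol, with eight of ten inside +0.6 kcal/mol to +1.6 kcal/mol; this step belongs to those counted and lies above that span. For a further step that belongs to this class, to get the barrier in the conductor-like model of toluene, add 1.1 kcal/mol to the one in the gas phase; the margin that goes with the estimate is 0.5 kcal/mol, the span's greatest distance from the median; the margin takes up the spread of the shift: how near a continuum model comes to a real solvent is another matter. With this step's own numbers the rule reads 6.1 kcal/mol plus 1.1 kcal/mol, or 7.2 kcal/mol, beside 8.2 kcal/mol computed in the conductor-like model of toluene, a distance of 1.0 kcal/mol, outside the margin; the barrier in the gas phase, left as it is, lies 2.1 kcal/mol from the value computed in the conductor-like model of toluene.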